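Groups at the reacting atoms, as drawn in `CC(C)/[CH:1]=[S+:8]/[O-:9].C/[CH:5]=[CH:3]/OC(F)(F)F>>CC(C)[C@@H:1]1[S:8][O:9][C@@H:5](C)[C@@H:3]1OC(F)(F)F`: C1 of the sulfine carries an isopropyl group and one hydrogen, and it is double-bonded to S8, which bears O9; the alkene has a methyl group on C5 and a trifluoromethoxy group on C3, and each of these two carbons also has one hydrogen. As drawn, from left to right, this step is a 1,3-dipolar cycloaddition of a sulfine (a thiocarbonyl oxide) to an alkene. This sulfine has two forms, and this step starts from the one with the larger group on carbon across from the oxygen; its barrier and reaction energy count from that form alone. The sulfine `CC(C)/[CH:1]=[S+:8]/[O-:9]` is drawn with a formal plus on S8 and a formal minus on O9, and the alkene is `C/[CH:5]=[CH:3]/OC(F)(F)F`. Two bonds form: C1-C3 joins the sulfine carbon to the carbon bearing the trifluoromethoxy group, and O9-C5 joins the sulfine oxygen to the carbon bearing the methyl group. C1-S8 drops to a single bond, and C3-C5 drops to a single bond. The product `CC(C)[C@@H:1]1[S:8][O:9][C@@H:5](C)[C@@H:3]1OC(F)(F)F` is a five-membered ring with sulfur bonded to oxygen and no formal charges. C1, C3 and C5 are each drawn as stereocentres there. At the saddle point the reacting atoms form a ring of five atoms, and the transition state is exo, with methyl as the reference group. Nothing was optimised in a solvent model: the gas-phase geometries are kept, and the energy in such a model is computed on them as they are; barriers are told in electronic energy, at B3LYP-D3(BJ)/def2-SVP; as its zero a barrier has the separated molecules. For this step a barrier of 7.8 kcal/mol in the gas phase stands beside one of 10.2 kcal/mol in a conductor-like polarizable continuum model of acetonitrile, a shift of +2.4 kcal/mol with the change of medium. Looking at all 492 counted steps of this class, eight of ten shifts lie from +1.2 kcal/mol to +3.6 kcal/mol, around a median of +2.5 kcal/mol; this step is one of the counted; it lies within that span. Should a further step of the class come up, add 2.5 kcal/mol to its barrier in the gas phase to estimate the one in the conductor-like model of acetonitrile, in most cases within 1.3 kcal/mol, the span's greatest distance from the median; the margin takes up the spread of the shift: how near a continuum model comes to a real solvent is another matter; with 1.3 kcal/mol of margin on 2.5 kcal/mol, eight cases of ten share the sign of the shift, while its size runs from +1.2 kcal/mol to +3.6 kcal/mol. With this step's own numbers the rule reads 7.8 kcal/mol plus 2.5 kcal/mol, or 10.3 kcal/mol; the calculation in the conductor-like model of acetonitrile gives 10.2 kcal/mol, a distance of 0.1 kcal/mol, inside the margin; the barrier in the gas phase, left as it is, lies 2.4 kcal/mol from the value computed in the conductor-like model of acetonitrile.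

How often such an estimate holds was counted on some computed cases of the class; for further cases it may hold less often.

The def2-SVP basis is too small for the bonds of oxidised sulfur. On the same geometries the more reliable ωB97M-V/def2-TZVP gives this step a gas-phase barrier of 19.4 kcal/mol.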